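`CC[C:8](=[O:1])/[CH:6]=[C:4](/C)[O:3][C:9](=O)c1ccc(Cl)cc1`

The 4-chlorophenyl group sits on C9 in `CC[C:8](=[O:1])/[CH:6]=[C:4](/C)[O:3][C:9](=O)c1ccc(Cl)cc1>>CC/[C:8]([O:1][C:9](=O)c1ccc(Cl)cc1)=[CH:6]/[C:4](C)=[O:3]`, and the 1,3-dioxolan-2-yl group sits on C9 in `CC[C:8](=[O:1])/[CH:6]=[C:4](/C)[O:3][C:9](=O)C1OCCO1>>CC/[C:8]([O:1][C:9](=O)C1OCCO1)=[CH:6]/[C:4](C)=[O:3]`. C9 is the carbonyl carbon of the ester and is bonded to O3 in both reactants. C4 bears a methyl group, C8 bears an ethyl group, and C6 between them bears one hydrogen. Only the group on C9 differs. In this step O1-C9 forms and O3-C9 breaks. C8-C6 rises to a double bond and C4-O3 rises to a double bond, while O1-C8 and C6-C4 drop to single bonds. The changed group stands directly on C9, the atom that takes up one oxygen partner and gives up the other.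

The forecaster pictured a nearly tetrahedral C9 at the saddle point. To the forecaster, the ester carbonyl of the 4-chlorophenyl member would be conjugated with the ring. It reasoned that this conjugation would be largely lost on the way to the saddle point. The 1,3-dioxolan-2-yl group should have no conjugation to lose. The forecaster thought that its two oxygens would pull electron density away from C9 and make that atom more electrophilic toward O1. The forecaster expected the 1,3-dioxolan-2-yl member to have the lower barrier, and it guessed the size of the gap as well.

Barriers are counted from the reactant at its lowest located minimum; unless something else is named they are given in electronic energy, in the gas phase, at ωB97M-V/def2-TZVP//B3LYP-D3(BJ)/def2-SVP. On the direction of the effect, the blind forecast that the 1,3-dioxolan-2-yl member would have the lower barrier holds: the barrier in electronic energy above the reactant at its lowest located minimum at ωB97M-V/def2-TZVP//B3LYP-D3(BJ)/def2-SVP in the gas phase for the 1,3-dioxolan-2-yl member, 11.8 kcal/mol, is lower than that for the 4-chlorophenyl member, 16.2 kcal/mol. In the calculation, the barrier in electronic energy above the reactant at its lowest located minimum at ωB97M-V/def2-TZVP//B3LYP-D3(BJ)/def2-SVP in the gas phase of the 1,3-dioxolan-2-yl member lies 4.4 kcal/mol below that of the 4-chlorophenyl member. Concerning its size, the blind forecast of 2.5 kcal/mol for the gap by which the 1,3-dioxolan-2-yl member would lie below the other, both barriers taken in electronic energy above the reactant at its lowest located minimum at ωB97M-V/def2-TZVP//B3LYP-D3(BJ)/def2-SVP in the gas phase, came out 1.9 kcal/mol too small, which counts as a hit.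

The saddle points come next, and the forming bond O1-C9 is the one to ask about at the outset. O1-C9 at the transition state of the 4-chlorophenyl member, 1.72 Å, is longer than that bond at the transition state of the 1,3-dioxolan-2-yl member, 1.67 Å. The breaking bond O3-C9 is then the second question. O3-C9 at the transition state of the 4-chlorophenyl member, 1.71 Å, is longer than that bond at the transition state of the 1,3-dioxolan-2-yl member, 1.67 Å. Within each member the two partial bonds can be set beside each other. O1-C9 at the transition state of the 4-chlorophenyl member, 1.72 Å, and O3-C9, 1.71 Å, are about the same. O1-C9 at the transition state of the 1,3-dioxolan-2-yl member, 1.67 Å, and O3-C9, 1.67 Å, are about the same.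

The bond orders are of Wiberg's kind, in the IAO basis, at B3LYP-D3(BJ)/def2-SVP. These bond orders give how far each bond has changed. For the aryl case, O1-C9 and O3-C9 are about equally far along at the transition state of the 4-chlorophenyl member. For the acetal-bearing case, O1-C9 and O3-C9 are about equally far along at the transition state of the 1,3-dioxolan-2-yl member. The two members are about the same in the share of its change in bond order that O1-C9 has made and the share of its change in bond order that O3-C9 has made, all at the transition state. The transition state is central in both members.

Where the step ends is the remaining question. The reaction energy in electronic energy between the separate, relaxed molecules of the two sides at ωB97M-V/def2-TZVP//B3LYP-D3(BJ)/def2-SVP in the gas phase for the 4-chlorophenyl member, 0.4 kcal/mol, and that for the 1,3-dioxolan-2-yl member, 0.5 kcal/mol, are about the same. For comparison, the barrier in electronic energy above the reactant at its lowest located minimum at B3LYP-D3(BJ)/def2-SVP in the gas phase for the 1,3-dioxolan-2-yl member, 11.4 kcal/mol, is lower than that for the 4-chlorophenyl member, 15.4 kcal/mol.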